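A: How high is the barrier in this step?

B: Draw it for me.

A: `FC(F)(c1c(-c2c(cc(nn2)CNC(=O)N(C[CH:3]=[CH2:2])c2[c:8]c(nc(c2C#N)OCC)C)C)cn(n1)C)F>>c12c(C#N)c(OCC)nc([c:8]1[CH2:2][CH:3]CN2C(=O)NCc1nnc(c(C)c1)-c1c(C(F)(F)F)nn(C)c1)C`

B: What surrounds C8?

A: C8 is a ring carbon with no hydrogen. One neighbour bears the methyl group. The other bears the nitrogen that links the allyl group and the carbonyl group. The cyano group stands on the ring carbon next to that nitrogen-bearing carbon.

B: And the allyl group?

A: C2 is its terminal methylene, doubly bonded to C3, and C3 is joined to the methylene on nitrogen. C8 and C2 belong to one molecule, so a ring closes.

B: Which bonds change?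

A: C2-C8 forms, and C2-C3 turns into a single bond. In the product, C3 carries the open valence. As drawn, the step is a six-membered ring closure by an aryl radical on an allyl group.

B: How long is the forming bond at the saddle point, and what does C2-C3 look like there?

A: The optimised structure has a C2-C8 distance of 2.33 Å at the saddle point and C2-C3 at 1.35 Å in the transition state.

B: What is the reference for that second length?

A: The reactant has C2-C3 at 1.32 Å at the start of the path.

B: And the product?

A: There the computation yields a C2-C8 length of 1.51 Å at the end of the path and C2-C3 at 1.49 Å at the path's product end.

B: Now the energies.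

A: For these, counting starts at the reactant-side minimum, with gas-phase electronic energy. Energies and geometries are those of the neural network potential OrbMol v2.

B: So how high is it?

A: The step has a barrier that comes to 4.3 kcal/mol. One initial conformer underlies the barrier.

B: And where does it finish?

A: It finishes with a reaction energy of -39.4 kcal/mol between the minima at either end. The potential approximates ωB97M-V with def2-TZVPD.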